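How high is the barrier for `F[C:7][F:8].CC[C:3]#[C:1]c1ccco1>>CC[C:3]1=[C:1](c2ccco2)[C:7]1(F)[F:8]`, and what does its transition state look like?

Seeing these structures, the forecaster thought that C7 would add across the triple bond and close a small ring. Let us take the drawing slowly, so that you can follow that thought. As drawn, from left to right, this step is an addition of a singlet carbene to an alkyne (a cyclopropene forms). Partner A is `F[C:7][F:8]`, which bears C7 and F8, and partner B is `CC[C:3]#[C:1]c1ccco1`, which bears C1 and C3. C7 carries two fluorine atoms, one of them F8. In partner B a triple bond joins C3 to C1, the ethyl group stands on C3 and the furan ring stands on C1. Two bonds form, C7-C3 and C7-C1.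

Now follow the forecaster on the height of the barrier. It reasoned that the fluorine lone pairs would feed the empty orbital of C7 and make the carbene sluggish and only mildly electrophilic. It expected that such a carbene would have to give up this stabilisation on the way up. The forecaster judged that an alkyne would be a somewhat poorer partner than an alkene because its pi system should be held more tightly. Against that, the forecaster expected the furan ring to donate into the triple bond and the ethyl group to add a little more. The forecaster weighed these pulls and inferred a figure for the barrier.

Next the forecaster pictured the carbene approaching off-axis with its empty orbital working mainly on one alkyne carbon. It reasoned that bonding to C3 first would leave positive character on C1, where the furan ring could spread it. It concluded that C7-C3 should be the shorter forming bond at the saddle point and that C7-C1 should be the longer. The forecaster reasoned that the energy released by two new carbon-carbon bonds should outweigh the barrier. It concluded that the transition state should be early because both forming bonds would still be stretched beyond their final lengths.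

Now to the calculation, one question at a time. Unless the sentence names something else, read every energy as electronic energy at ωB97M-V/def2-TZVP on geometries from B3LYP-D3(BJ)/def2-SVP in the gas phase and every barrier as measured from the complex of the two partners. The frontier orbitals are the place to begin. Partner A brings the HOMO of partner A at -8.2 eV at B3LYP-D3(BJ)/def2-SVP and the LUMO of partner A at -2.4 eV at B3LYP-D3(BJ)/def2-SVP. Partner B brings the HOMO of partner B at -5.9 eV at B3LYP-D3(BJ)/def2-SVP and the LUMO of partner B at -0.6 eV at B3LYP-D3(BJ)/def2-SVP. The gap from the HOMO of partner A to the LUMO of partner B at B3LYP-D3(BJ)/def2-SVP, 7.6 eV, is larger than the gap from the HOMO of partner B to the LUMO of partner A at B3LYP-D3(BJ)/def2-SVP, 3.5 eV.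

How high is the climb, then? The calculation gives an 8.7 kcal/mol barrier at ωB97M-V/def2-TZVP//B3LYP-D3(BJ)/def2-SVP in the gas phase, in electronic energy, above the complex of the two partners. The blind forecast of 11.0 kcal/mol for the barrier in electronic energy above the complex of the two partners at ωB97M-V/def2-TZVP//B3LYP-D3(BJ)/def2-SVP in the gas phase proved 2.3 kcal/mol too high. Beyond the saddle point comes a -48.7 kcal/mol reaction energy at ωB97M-V/def2-TZVP//B3LYP-D3(BJ)/def2-SVP in the gas phase, in electronic energy, between the minima at the two ends of the path.

What does the climb ask of each partner? The electronic distortion energy of partner B at B3LYP-D3(BJ)/def2-SVP in the gas phase, 5.6 kcal/mol, is larger than that of partner A, 0.7 kcal/mol. Set beside these costs stands an electronic interaction energy of -7.7 kcal/mol between the two distorted partners at the transition state at B3LYP-D3(BJ)/def2-SVP in the gas phase.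

Now the geometry at the top of the climb. The optimised structure has a C7-C3 distance of 2.06 Å at the transition state. The forecast of 2.20 Å for C7-C3 proved 0.14 Å too long, which counts as a hit. The other new contact stands at a C7-C1 distance of 2.57 Å. The forecast of 2.60 Å for C7-C1 proved 0.03 Å too long, which counts as a hit. For comparison, the finished ring has a C7-C3 distance of 1.45 Å at the product end of the path and a C7-C1 distance of 1.45 Å.

Bond orders are Wiberg bond orders in the IAO basis, at B3LYP-D3(BJ)/def2-SVP. With that settled, how far have the bonds come? The saddle point shows C7-C3 with a bond order of 0.34 at the transition state and C7-C1 with a bond order of 0.21. Beside them stand C3-C1 with a bond order of 2.38 and F8-C7 with a bond order of 1.07. Turning to the path, the path runs in two stages through a single transition state, with no minimum between them. Along the path C7-C3 changes before C7-C1. C7-C3 stands at 32% of its change in bond order at the transition state, and C7-C1 stands at 19% of its change in bond order. On average the two forming bonds stand at 26% of their change in bond order. The blind forecast that the transition state would be early holds: the saddle point is early.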